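`COC(=O)[C:3]1=[C:2](C2CCC2)[CH2:6][C:4](=O)[O:5][CH2:9]1`

In the reactant, an ester group sits on C3 and a cyclobutyl group on C2, and these two atoms share the ring's double bond. Next to them stand two methylene carbons: C9 is bonded to C3 and to the ring oxygen O5, and C6 is bonded to C2 and to the carbonyl carbon C4. C4 and O5 are bonded to each other, and C4 carries a carbonyl oxygen. The ring has six members.

The step as drawn is `COC(=O)[C:3]1=[C:2](C2CCC2)[CH2:6][C:4](=O)[O:5][CH2:9]1>>COC(=O)[C:3]([C:2](C1CCC1)=[CH2:6])=[CH2:9].O=[C:4]=[O:5]`. The step drawn here, read from left to right, is a retro-hetero-Diels-Alder loss of carbon dioxide from a 3,6-dihydro-2-pyranone to a diene.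

Two bonds break, C6-C4 and C9-O5. Their loss takes C4 and O5 out of the ring, and with the carbonyl oxygen these atoms leave as carbon dioxide, `O=[C:4]=[O:5]`. The remaining ring carbons, C9, C3, C2 and C6, make up the diene `[CH2:9]=[C:3]([C:2](=[CH2:6])C1CCC1)C(=O)OC`. C6-C2 rises to a double bond, C3-C9 rises to a double bond, and C2-C3 drops to a single bond. O5-C4 rises to a double bond. The ester group and the cyclobutyl group stay on C3 and C2.

Still open are the height of the barrier, the place of the transition state on the path and the order in which the two bonds go. The level is B3LYP-D3(BJ)/def2-SVP in the gas phase and the energies are given in electronic energy, unless something else is named; a barrier is counted from the minimum at the reactant end of the path. The bond orders are of Wiberg's kind, in the IAO basis and the charges are IAO charges.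

Take C6-C4 and C9-O5, the two bonds that break. 1% into the stretch of the path in which the bonds change, the electronic energy at B3LYP-D3(BJ)/def2-SVP in the gas phase stands at 10.3 kcal/mol above the minimum at the reactant end of the path; C6-C4 is 1.53 Å long (bond order 0.93), C9-O5 is 1.58 Å long (0.85).

How high does the path climb from the reactant end? The climb comes out as a 38.8 kcal/mol barrier in electronic energy above the minimum at the reactant end of the path at B3LYP-D3(BJ)/def2-SVP in the gas phase. Beside it stands a 43.4 kcal/mol barrier in electronic energy above the minimum at the reactant end of the path at ωB97M-V/def2-TZVP//B3LYP-D3(BJ)/def2-SVP in the gas phase.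

Where on the path does the transition state stand? The transition state comes at 53% of the stretch of the path in which the bonds change. Judged by how far the bond changes have come, the transition state is central. The path has a single stage.

Do C6-C4 and C9-O5 change together, or does one go ahead of the other? Along the path C6-C4 lags behind C9-O5. In numbers, C9-O5 is half changed at 40% of the stretch of the path in which the bonds change, and C6-C4 is half changed at 58% of that stretch.

Which of the two stands further along at the transition state? C9-O5 is further along than C6-C4 at the transition state.

Look again at the lengths of C6-C4 and C9-O5. 76% into the stretch of the path in which the bonds change, the electronic energy at B3LYP-D3(BJ)/def2-SVP in the gas phase stands at 31.0 kcal/mol above the minimum at the reactant end of the path; C6-C4 is 2.11 Å long (bond order 0.23), C9-O5 is 2.33 Å long (0.08). At 76% of that stretch the path is not yet at its end: the energy there lies 31.6 kcal/mol above the minimum at the product end of the path. The calculation gives a -0.6 kcal/mol reaction energy in electronic energy between the minima at the two ends of the path at B3LYP-D3(BJ)/def2-SVP in the gas phase.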